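`COB(OC)[C@@H:1]1[CH:7]=[CH:8][CH2:3]1`

A dimethoxyboryl group sits on C1 of `COB(OC)[C@@H:1]1[CH:7]=[CH:8][CH2:3]1`, joined to that carbon through boron, and the boron atom carries two methoxy groups through their oxygen atoms. C1 also bears one hydrogen and is drawn as a stereocentre. Its two ring neighbours are C7 and C3. C7 is an alkene carbon with one hydrogen, double-bonded to C8, which likewise bears one hydrogen. C3 is a methylene carbon with two hydrogens and no other group, and its bonds to C8 and C1 complete a four-membered ring. The two carbons joined by the single bond C1-C3 differ as drawn: one carries boron and hydrogen, the other carries hydrogen alone. No formal charge stands on any atom. The step as drawn is `COB(OC)[C@@H:1]1[CH:7]=[CH:8][CH2:3]1>>COB(OC)/[CH:1]=[CH:7]\[CH:8]=[CH2:3]`. The step drawn here, read from left to right, is an electrocyclic ring opening of a cyclobutene.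

Setting the two structures against each other gives the changes. C1-C3 breaks, and the four-membered ring is lost with it. C1-C7 rises to a double bond. C8-C3 rises to a double bond. C7-C8 drops to a single bond. Between the labelled atoms no new connection forms: one bond breaks, and the other three change their order in the same step. The product `[CH2:3]=[CH:8]/[CH:7]=[CH:1]\B(OC)OC` is an open chain of four carbons, C1, C7, C8 and C3, with a double bond at each end of the chain and a single bond in the middle. The dimethoxyboryl group stands on C1, at one terminus of this diene, and C3 is a methylene end with the two hydrogens it had in the reactant. C7 and C8 are the two inner carbons, each with one hydrogen. C1, a stereocentre in the reactant, is an alkene carbon in the product, bearing one hydrogen and the boron atom, and the double bond C1-C7 is drawn with boron and C8 cis to each other. The boron atom has three neighbours in both structures: C1 and two oxygen atoms. Reactant and product are isomers, with the same atoms in both.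

At B3LYP-D3(BJ)/def2-SVP in the gas phase: electronic energies, counted from the minimum at the reactant end of the path; a bond's progress is the share made of its change in Wiberg bond order between the path's two ends. 26.8 kcal/mol is the barrier, -12.7 kcal/mol the reaction energy. The saddle point has C1-C3 at 2.14 Å (bond order 0.56). 46%: so far the breaking bond has come at the saddle point; over 210 steps of the class, computed alike, the median is 45%, and the middle eight tenths run from 41% to 49%: this step lies inside that span. Of these steps the half with a reaction energy of -9.5 kcal/mol or under has its saddle points at a median of 46%, the other half at 43%: 3 points apart, the more downhill half the further along, but step by step no tie bears it out (a correlation of +0.08 between reaction energy and progress): in this class the two halves do not part clearly; this step is of the more downhill half. Its class beside two others computed alike, in the order of their median reaction energies; each gives that median and the median of how far the bonds have come at the saddle points: a 1,3-dipolar cycloaddition of a nitrile oxide to an alkyne, 118 steps: -76.2 kcal/mol, 18%; a 1,3-dipolar cycloaddition of a nitrone to an alkene, 415 steps: -20.9 kcal/mol, 39%; this step's class, 210 steps: -9.5 kcal/mol, 45%. On a next step of this step's class allow for 4 points to either side of the class's median: eight of ten or more of its steps lie within that.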